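`C[C:4]#[C:5][CH2:1][CH2:3][CH2:2]C`

Student: What does a methyl group on C4 do to this fragmentation, compared with a plain hydrogen there?

Tutor: Start with the drawings. The methyl member is `C[C:4]#[C:5][CH2:1][CH2:3][CH2:2]C`, and its whole step is `C[C:4]#[C:5][CH2:1][CH2:3][CH2:2]C>>C[CH:2]=[CH2:3].C[CH:4]=[C:5]=[CH2:1]`. The hydrogen member is `C[CH2:2][CH2:3][CH2:1][C:5]#[CH:4]`. In each, C4 and C5 carry the triple bond, C5 is joined to C1, C1 to C3, C3 to C2, and C2 bears H2. During the step C4-H2 forms, C2-H2 breaks and C3-C1 breaks, and the reacting atoms form a ring of six atoms at the transition state. Propene leaves in both cases, beside `[CH2:1]=[C:5]=[CH:4]C` or `[CH2:4]=[C:5]=[CH2:1]`. The varied group stands directly on C4, the atom that receives H2.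

Seen from the structures alone, the forecaster reasoned that a methyl group on the triple bond should stabilise the starting alkyne. It expected this stabilisation to be lost once the triple bond begins to distort. The forecaster thought that the methyl group would also get in the way of the migrating hydrogen at the receiving carbon. Any electronic help from the methyl group was expected to count for less than these two effects. The forecaster concluded that the hydrogen member would have the lower barrier, by a small margin.

A word on conventions: what follows is electronic energy at ωB97M-V/def2-TZVP on geometries from B3LYP-D3(BJ)/def2-SVP in the gas phase wherever nothing else is named, with each barrier counted from the minimum at the reactant end of the path. As to which member: the blind forecast that the hydrogen member would have the lower barrier holds: the barrier in electronic energy above the minimum at the reactant end of the path at ωB97M-V/def2-TZVP//B3LYP-D3(BJ)/def2-SVP in the gas phase for the hydrogen member, 61.3 kcal/mol, is lower than that for the methyl member, 63.0 kcal/mol. The blind forecast of 2.0 kcal/mol for the gap by which the hydrogen member would lie below the other, both barriers taken in electronic energy above the minimum at the reactant end of the path at ωB97M-V/def2-TZVP//B3LYP-D3(BJ)/def2-SVP in the gas phase, came out 0.3 kcal/mol too large, which counts as a hit. In the calculation, the barrier in electronic energy above the minimum at the reactant end of the path at ωB97M-V/def2-TZVP//B3LYP-D3(BJ)/def2-SVP in the gas phase of the methyl member lies 1.7 kcal/mol above that of the hydrogen member.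

Now the transition states. The group stands on C4. The bond to ask about next is C4-H2, and beside it C2-H2, which gives the hydrogen up. For this, by bond order is meant the Wiberg bond order in the IAO basis, at B3LYP-D3(BJ)/def2-SVP. In the optimised structure, C4-H2 at the transition state of the methyl member, 1.28 Å, is shorter than C2-H2, 1.48 Å, and C2-H2 and C4-H2 are about equally far along at the transition state of the methyl member. Turning to the other alkyne, C4-H2 at the transition state of the hydrogen member, 1.28 Å, is shorter than C2-H2, 1.48 Å, and at the transition state of the hydrogen member, C2-H2 and C4-H2 are about equally far along. Side by side, the two members are about the same in the C4-H2 distance, the C2-H2 distance, the share of its change in bond order that C4-H2 has made, the share of its change in bond order that C2-H2 has made and the share of its change in bond order that C3-C1 has made, all at the transition state. Along the path, the transition state is central in both members.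

That leaves the length of the carbon-carbon bond that breaks: C3-C1 at the transition state of the methyl member, 2.11 Å, is longer than that bond at the transition state of the hydrogen member, 2.07 Å.

Finally, where the step ends: the reaction energy in electronic energy between the minima at the two ends of the path at ωB97M-V/def2-TZVP//B3LYP-D3(BJ)/def2-SVP in the gas phase for the methyl member, 24.0 kcal/mol, is higher than that for the hydrogen member, 20.8 kcal/mol.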